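What bonds break in the step `CS[C@@H]1[C@H](C)[C@@H:1]2[CH:8]=[N:9][C@@:2]1(C)[N:4]=[N:5]2>>CS[C@@H]1[C@H](C)[CH:1]=[CH:8][N:9]=[C:2]1C.[N:5]#[N:4]`, and what molecules stand on each side of it?

The step drawn here, read from left to right, is a retro-Diels-Alder loss of dinitrogen from the bicyclic adduct of an azine and an alkene.

C2-N4 and N5-C1 are the two bonds that break, and no bond joins two atoms that were unbonded in the reactant. The reactant `CS[C@@H]1[C@H](C)[C@@H:1]2[CH:8]=[N:9][C@@:2]1(C)[N:4]=[N:5]2` is a bicycle with C1 and C2 as its bridgehead carbons. Three bridges of two atoms link them: N4-N5, C8-N9 and a pair of saturated carbons. The saturated carbon bonded to C2 bears a methylthio group, and the one bonded to C1 bears a methyl group. C1 carries one hydrogen, C8 carries one hydrogen, and C2 carries a methyl group, while N4 and N5 carry no substituent. On the product side stand two molecules. Dinitrogen, `[N:5]#[N:4]`, holds N4 and N5, and N4-N5, a double bond in the reactant, is a triple bond there. The other product, `CS[C@H]1[C:2](C)=[N:9][CH:8]=[CH:1][C@H]1C`, is a six-membered ring with one nitrogen atom. C1-C8 rises to a double bond, C2-N9 rises to a double bond, and C8-N9 drops to a single bond. C1 and C2 each have three neighbours in the product.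

Each reaction energy is taken between the separate, relaxed molecules of the two sides; one set of geometries, optimised at B3LYP-D3(BJ)/def2-SVP, serves both levels; electronic energies in the gas phase are used throughout. The reaction energy of this step is -35.1 kcal/mol at B3LYP-D3(BJ)/def2-SVP, -38.2 kcal/mol at ωB97M-V/def2-TZVP; that is a shift of -3.1 kcal/mol. Among the 538 steps counted for this class, shifts run from -3.6 kcal/mol to -2.4 kcal/mol in eight cases of ten, with a median of -3.1 kcal/mol; this step is among those counted and lies inside that span. On a further step of the class, take 3.1 kcal/mol off the value at B3LYP-D3(BJ)/def2-SVP, and the result estimates its reaction energy at ωB97M-V/def2-TZVP, allowing 0.7 kcal/mol (how far the span above reaches from its median); such a margin covers the move from one level to the other and says nothing of the error left at the second. Worked on this step, -35.1 kcal/mol less 3.1 kcal/mol makes -38.2 kcal/mol: the value at ωB97M-V/def2-TZVP, to the tenth.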